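Which bonds have to be made and broken in `F[C:9]F.C[C:7]1=[CH:3]CCC1=O>>C[C@:7]12C(=O)CC[C@H:3]1[C:9]2(F)F`?

Two bonds have to be made, C9-C7 and C9-C3, and the double bond C7-C3 drops to a single bond. The step drawn here, read from left to right, is an addition of a singlet carbene to an alkene (cyclopropanation). No atom is lost: every atom of the two molecules on the left stands in the single molecule on the right. One partner, `F[C:9]F`, is difluorocarbene, and its carbon C9 bears two fluorine atoms. The other partner, `C[C:7]1=[CH:3]CCC1=O`, is a five-membered ring ketone whose one carbon-carbon double bond lies inside the ring. At that double bond, C7 bears a methyl group and stands next to the carbonyl carbon, while C3 bears one hydrogen. On the right stands `C[C@:7]12C(=O)CC[C@H:3]1[C:9]2(F)F`, one molecule in which a three-membered ring is fused to the five-membered ring. C9 is the atom that bridges C7 and C3, and C7-C3 is the bond that the two rings share. The methyl group on C7 and the hydrogen on C3 now stand on the two ring-fusion carbons. Both C7 and C3 are drawn as stereocentres on the product side, and neither is one on the reactant side.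

Both reaction energies are taken between the separate, relaxed molecules of the two sides, the reactant side's energy being taken off the product side's; energies, geometries and harmonic frequencies alike come from B3LYP-D3(BJ)/def2-SVP, gas phase; throughout this class two molecules become one; free energies are for ideal gases at 298.15 K, each species at 1 atm. This step has an electronic reaction energy of -50.4 kcal/mol; in free energy it stands at -33.4 kcal/mol: a correction of +17.0 kcal/mol. Two molecules end as one, so free motion has turned into vibration: the entropy term alone comes to +14.0 kcal/mol; zero-point energy and thermal enthalpy make up the other +3.0 kcal/mol of the correction. Whatever the class, over 22,021 computed steps in which two molecules become one, the largest with 28 non-hydrogen atoms, the middle one of the corrections is +18.1 kcal/mol; four in five stay between +16.1 kcal/mol and +19.7 kcal/mol; for a similar step of a class not counted here: add 18.1 kcal/mol to its electronic reaction energy; margin 2.0 kcal/mol. That margin comes from the classes counted, most of them cycloadditions, and does not hold for every class: many steps that join two molecules add only about 15 kcal/mol. Narrowed to this class (134 counted steps) the median correction is +16.7 kcal/mol and four in five fall between +16.1 kcal/mol and +17.2 kcal/mol; this step lies inside that range. The reaction energy in free energy of a further step of this class is estimated by its electronic reaction energy plus 16.7 kcal/mol, the margin being 0.6 kcal/mol (how far that range reaches from its median); the two margins come from how far the corrections scatter; the error of the level itself is in neither. This step by the coarser rule: -32.3 kcal/mol, against -33.4 kcal/mol from the calculation, a gap of 1.1 kcal/mol, inside that rule's margin of 2.0 kcal/mol. Worked with the class's median, -50.4 kcal/mol plus 16.7 kcal/mol comes to -33.7 kcal/mol, 0.3 kcal/mol from the computed -33.4 kcal/mol, inside the class's margin of 0.6 kcal/mol; the nearer estimate is the class's.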